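Notes to self on a forecast made blind. The forecaster could see the two drawn reactants, the product, the list of bonds that change and the method that was asked for. It could see no energy, no distance and no bond order.

What the drawings show: partner A is `[CH2:3]=[CH:8]/[CH:2]=[CH:9]/OC`, which bears C2, C3, C8 and C9, and partner B is `[CH2:6]=[C:5](Br)C=O`, which bears C5 and C6. In partner A the methoxy group is attached to C9, and C3 is the unsubstituted methylene end of the four-carbon chain. In partner B the bromine atom and the aldehyde group are both attached to C5, and C6 is a plain methylene end. In the product a six-membered carbon ring has closed. C3-C5 forms and C9-C6 forms. C8-C2 rises to a double bond, while C3-C8, C2-C9 and C5-C6 drop to single bonds. C5 ends up with four non-hydrogen neighbours.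

Now the reasoning toward the barrier. The forecaster reasoned that the methoxy group pushes electron density toward C3. It thought that the aldehyde group and the bromine make C6 the most electrophilic carbon of the other molecule. The best pairing would then join C3 to C6, whereas this path should pair C3 with C5 and C9 with C6. The forecaster concluded that the barrier should therefore exceed that of an ideally matched case. It also expected the push from the methoxy group and the pull from the aldehyde and bromine to keep the cost down.

On the lengths, the forecaster expected C9-C6 to be the shorter contact, because it should join an oxygen-bearing carbon to an open electrophilic terminus. It expected C3-C5 to stay long, since C5 would be turning quaternary between bromine and the aldehyde group. On position, the forecaster argued that polar character and a cheap climb should put the transition state early.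

Now the computed side, geometry to begin with. The reacting atoms make a ring of six atoms at the saddle point, in the exo arrangement, with the aldehyde carbonyl group s-cis to the C5-C6 double bond, and along the path the bonds change in one stage. The optimised saddle point has a C3-C5 distance of 2.34 Å at the transition state. The forecast of 2.45 Å for C3-C5 was 0.11 Å too long, which counts as a hit. The other new contact comes with a C9-C6 distance of 2.08 Å. For that distance, the forecast of 2.15 Å for C9-C6 was 0.07 Å too long, which counts as a hit. For reference, the product end has a C3-C5 distance of 1.53 Å at the product end of the path and a C9-C6 distance of 1.55 Å.

Next question: how far along are the bonds? A convention to fix beforehand: the charges are IAO charges and the bond orders are of Wiberg's kind, in the IAO basis, at B3LYP-D3(BJ)/def2-SVP. In those terms C3-C5 has covered 30% of the way to its product bond order at the transition state, and C9-C6 has covered 44% of the way to its product bond order. On average the two forming bonds stand at 37% of their change in bond order. As to where the saddle point lies on the path, the blind forecast that the transition state would be early holds: the transition state is early.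

Charge flow, for my own bookkeeping: partner A has given up 0.17 e of charge at the transition state. On the orbital side, the gap from the HOMO of partner B to the LUMO of partner A at B3LYP-D3(BJ)/def2-SVP, 7.0 eV, is larger than the gap from the HOMO of partner A to the LUMO of partner B at B3LYP-D3(BJ)/def2-SVP, 3.4 eV.

Energies come at the end. Convention: energies are given in electronic energy at ωB97M-V/def2-TZVP//B3LYP-D3(BJ)/def2-SVP in the gas phase, unless something else is named, and a barrier is counted from the separated molecules. The whole reaction has a reaction energy in electronic energy between the separate, relaxed molecules of the two sides at ωB97M-V/def2-TZVP//B3LYP-D3(BJ)/def2-SVP in the gas phase that comes to -43.8 kcal/mol. Across the methods, the barrier in electronic energy above the separated molecules in the gas phase, always with the saddle point and the minima on both sides as optimised at B3LYP-D3(BJ)/def2-SVP, comes to 12.1 kcal/mol at B3LYP-D3(BJ)/def2-SVP, 15.9 kcal/mol at B3LYP-D3(BJ)/def2-TZVP, 9.9 kcal/mol at PBE0-D3(BJ)/def2-SVP, 16.2 kcal/mol at ωB97X-D/def2-SVP and 18.5 kcal/mol at ωB97M-V/def2-TZVP. Concerning the height of the climb, the blind forecast of 14.0 kcal/mol for the barrier in electronic energy above the separated molecules at ωB97M-V/def2-TZVP//B3LYP-D3(BJ)/def2-SVP in the gas phase was 4.5 kcal/mol too low.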